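`COC(=O)[C:6]1=[C:8](N(C)C(C)=O)[C@@H:2]2O[C@H:9]1[CH:7]=[CH:1]2`

Look at the drawing before any figure. An oxygen bridges C2 and C9, and each of these two carbons carries one hydrogen. C2 is bonded to C8, which holds a nitrogen bearing a methyl group and an acetyl group. C9 is bonded to C6, which holds the methyl ester. C8 and C6 share a double bond, and so do C1 and C7, the remaining pair, which carry one hydrogen each.

The step reads `COC(=O)[C:6]1=[C:8](N(C)C(C)=O)[C@@H:2]2O[C@H:9]1[CH:7]=[CH:1]2>>COC(=O)[c:6]1[c:8](N(C)C(C)=O)[cH:2]o[cH:9]1.[CH:1]#[CH:7]`. Follow the atoms across the arrow: C2-C1 breaks and C9-C7 breaks, the oxygen stays on C2 and C9, and C1 and C7 leave as the alkyne. The new ring of the product holds five atoms, four carbons and the oxygen. The step drawn here, read from left to right, is a retro-Diels-Alder loss of an alkyne from a 7-oxanorbornadiene to a furan.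

What does it cost to reach the top of that pass? And when somebody quotes the barrier for this one saddle point, which number is meant: with or without vibrations, from which method, in which medium?

Any figure needs a convention behind it. What follows is electronic energy at ωB97M-V/def2-TZVP on geometries from B3LYP-D3(BJ)/def2-SVP in the gas phase wherever nothing else is named, with each barrier counted from the reactant at its lowest located minimum. Bare electronic energy is the plain starting figure, and for it the step faces a barrier of 46.2 kcal/mol in electronic energy above the reactant at its lowest located minimum at ωB97M-V/def2-TZVP//B3LYP-D3(BJ)/def2-SVP in the gas phase. Counting zero-point energy, the saddle point stands at a barrier of 42.8 kcal/mol in electronic energy with zero-point energy above the reactant at its lowest located minimum at ωB97M-V/def2-TZVP//B3LYP-D3(BJ)/def2-SVP in the gas phase.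

Enthalpy is the next kind. The enthalpy of activation is the heat content of the saddle point minus that of the reactant, with vibrational and thermal terms included. In that kind of energy the step has a barrier of 43.4 kcal/mol in enthalpy above the reactant at its lowest located minimum at ωB97M-V/def2-TZVP//B3LYP-D3(BJ)/def2-SVP in the gas phase. Free energy with every mode treated as harmonic brings a barrier of 42.2 kcal/mol in free energy (harmonic, 1 atm) above the reactant at its lowest located minimum at ωB97M-V/def2-TZVP//B3LYP-D3(BJ)/def2-SVP in the gas phase. Moving the standard state, the harmonic treatment comes to a barrier of 42.2 kcal/mol in free energy (harmonic, 1 M) above the reactant at its lowest located minimum at ωB97M-V/def2-TZVP//B3LYP-D3(BJ)/def2-SVP in the gas phase. Treating the low modes after Grimme, the calculation arrives at a barrier of 42.3 kcal/mol in free energy (low modes after Grimme, 1 atm) above the reactant at its lowest located minimum at ωB97M-V/def2-TZVP//B3LYP-D3(BJ)/def2-SVP in the gas phase. On the molar standard state, that treatment yields a barrier of 42.3 kcal/mol in free energy (low modes after Grimme, 1 M) above the reactant at its lowest located minimum at ωB97M-V/def2-TZVP//B3LYP-D3(BJ)/def2-SVP in the gas phase.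

Now hold the geometries still and change only the method used for the energy. On the geometries optimised at B3LYP-D3(BJ)/def2-SVP, the saddle point's and those of the minima on both sides, the barrier in electronic energy above the reactant at its lowest located minimum in the gas phase comes to 41.6 kcal/mol at B3LYP-D3(BJ)/def2-SVP, 40.3 kcal/mol at B3LYP-D3(BJ)/def2-TZVP, 42.6 kcal/mol at M06-2X/def2-TZVP, 47.6 kcal/mol at ωB97X-D/6-311+G(d,p) and 46.2 kcal/mol at ωB97M-V/def2-TZVP. Two of these figures can also be read as shifts. In the first case, set against B3LYP-D3(BJ)/def2-SVP, B3LYP-D3(BJ)/def2-TZVP//B3LYP-D3(BJ)/def2-SVP lowers the barrier, counted from the reactant at its lowest located minimum, by 1.3 kcal/mol, both in electronic energy in the gas phase. In the second, set against B3LYP-D3(BJ)/def2-SVP, ωB97X-D/6-311+G(d,p)//B3LYP-D3(BJ)/def2-SVP raises the barrier, counted from the reactant at its lowest located minimum, by 6.0 kcal/mol, both in electronic energy in the gas phase.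

Last comes the medium, with two solvents, each in two continuum models. Going from the gas phase to a conductor-like polarizable continuum model of acetonitrile at B3LYP-D3(BJ)/def2-SVP, in electronic energy, moves the barrier, counted from the reactant at its lowest located minimum, by 0.8 kcal/mol, which counts as about the same. With the second model for that solvent, going from the gas phase to the SMD (solvation model based on density) continuum model of acetonitrile at B3LYP-D3(BJ)/def2-SVP, in electronic energy, raises the barrier, counted from the reactant at its lowest located minimum, by 1.9 kcal/mol. Turning to the other solvent, going from the gas phase to a conductor-like polarizable continuum model of toluene at B3LYP-D3(BJ)/def2-SVP, in electronic energy, moves the barrier, counted from the reactant at its lowest located minimum, by 0.4 kcal/mol, which counts as about the same. And with its second model, going from the gas phase to the SMD (solvation model based on density) continuum model of toluene at B3LYP-D3(BJ)/def2-SVP, in electronic energy, raises the barrier, counted from the reactant at its lowest located minimum, by 1.9 kcal/mol.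

That leaves the far side of the pass, where the furan and the alkyne stand apart. The step has a reaction energy of 14.4 kcal/mol in electronic energy between the minima at the two ends of the path at B3LYP-D3(BJ)/def2-SVP in the gas phase. The path shows a reaction energy of 16.6 kcal/mol in electronic energy between the minima at the two ends of the path at ωB97M-V/def2-TZVP//B3LYP-D3(BJ)/def2-SVP in the gas phase.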